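`C[C:4]#[N+:9][N-:2]/[C:1](C)=[C:10](/C(=O)C(F)(F)F)[CH3:3]`

A: Look at the groups around the reacting atoms. C4 carries a methyl group and is triple-bonded to N9, which bears the formal plus charge. N2 bears the formal minus charge and is joined to C1. C1 carries a methyl group and is double-bonded to C10. C10 carries a trifluoroacetyl group and a second methyl group, C3, and H3 is one of the hydrogens of C3.

B: And the two sides as drawn?

A: Here they are: `C[C:4]#[N+:9][N-:2]/[C:1](C)=[C:10](/C(=O)C(F)(F)F)[CH3:3]>>C/[CH:4]=[N:9]/[N:2]=[C:1](/C)[C:10](C(=O)C(F)(F)F)=[CH2:3]`

B: Which hydrogen moves, and where does it end up?

A: H3-C3 breaks and H3-C4 forms. C3-C10 rises to a double bond, C10-C1 drops to a single bond and C1-N2 rises to a double bond. N9-C4, triple on the left, is drawn double on the right.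

A: As drawn, from left to right, this step is a [1,6] shift of hydrogen from a methyl group, cis to the dipole on the far carbon of the vinyl group, to the nitrile carbon of an N-vinyl nitrile imine, giving an azine. This shift is one of two rival steps of this nitrile imine, and this calculation does not show it to beat the other, ring closure to a 4H-pyrazole.

B: Where was the saddle point located?

A: The saddle point and the minima on both sides were optimised at B3LYP-D3(BJ)/def2-SVP, and each other level here is a single point on those geometries. The setting, unless another is named: electronic energy, B3LYP-D3(BJ)/def2-SVP, the gas phase, with a barrier measured from the reactant at its lowest located minimum.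

B: Two questions remain open. How far does the barrier differ from level to level, and how high is it at each one?

A: Begin with the change of basis set alone: in electronic energy in the gas phase, the change from B3LYP-D3(BJ)/def2-SVP to B3LYP-D3(BJ)/def2-TZVP//B3LYP-D3(BJ)/def2-SVP moves the barrier, counted from the reactant at its lowest located minimum, by 0.6 kcal/mol: the two values count as about the same. Next, functional and basis set both change: in electronic energy in the gas phase, the change from B3LYP-D3(BJ)/def2-SVP to M06-2X/6-31G(d)//B3LYP-D3(BJ)/def2-SVP raises the barrier, counted from the reactant at its lowest located minimum, by 3.9 kcal/mol. Both change again for the last level: in electronic energy in the gas phase, the change from B3LYP-D3(BJ)/def2-SVP to ωB97X-D/6-311+G(d,p)//B3LYP-D3(BJ)/def2-SVP raises the barrier, counted from the reactant at its lowest located minimum, by 1.8 kcal/mol.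

B: And the barriers themselves, in that order?

A: For this saddle point, the barrier in electronic energy above the reactant at its lowest located minimum in the gas phase, always with the saddle point and the minima on both sides as optimised at B3LYP-D3(BJ)/def2-SVP, comes to 21.2 kcal/mol at B3LYP-D3(BJ)/def2-SVP, 21.8 kcal/mol at B3LYP-D3(BJ)/def2-TZVP, 25.1 kcal/mol at M06-2X/6-31G(d) and 23.0 kcal/mol at ωB97X-D/6-311+G(d,p).

B: What does the reaction energy come to, taking the levels in the same order?

A: The calculation arrives at a -20.5 kcal/mol reaction energy at B3LYP-D3(BJ)/def2-SVP in the gas phase, in electronic energy, between the reactant and the product, each at its lowest located minimum. Next comes a -22.0 kcal/mol reaction energy at B3LYP-D3(BJ)/def2-TZVP//B3LYP-D3(BJ)/def2-SVP in the gas phase, in electronic energy, between the reactant and the product, each at its lowest located minimum. After that stands a -22.6 kcal/mol reaction energy at M06-2X/6-31G(d)//B3LYP-D3(BJ)/def2-SVP in the gas phase, in electronic energy, between the reactant and the product, each at its lowest located minimum. The series closes with a -25.1 kcal/mol reaction energy at ωB97X-D/6-311+G(d,p)//B3LYP-D3(BJ)/def2-SVP in the gas phase, in electronic energy, between the reactant and the product, each at its lowest located minimum.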